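`C=C/[CH:9]=[N+:3](/C)[CH2-:6].COC(=O)C[C:1]#[CH:8]`

C9-C8 and C6-C1 are the two bonds to be made in `C=C/[CH:9]=[N+:3](/C)[CH2-:6].COC(=O)C[C:1]#[CH:8]>>C=C[C@@H:9]1[N:3](C)[CH2:6][C:1](CC(=O)OC)=[CH:8]1`. The step drawn here, read from left to right, is a 1,3-dipolar cycloaddition of an azomethine ylide to an alkyne. The ylide `C=C/[CH:9]=[N+:3](/C)[CH2-:6]` carries a formal positive charge on N3 and a formal negative charge on C6, a methylene end with two hydrogens. A vinyl group sits on C9, the other end of the ylide, and a methyl group sits on N3. The alkyne `COC(=O)C[C:1]#[CH:8]` is terminal: C8 carries a hydrogen, while C1 carries a methylene carbon that links it to a methyl ester group. The new bond C9-C8 joins the vinyl-bearing end of the ylide to the terminal carbon of the alkyne. The new bond C6-C1 joins the methylene end of the ylide to the alkyne carbon with the ester side chain. No pair of bonded atoms comes apart on the product side. The C9-N3 double bond drops to a single bond, and the C8-C1 triple bond becomes a double bond. The product `C=C[C@@H:9]1[N:3](C)[CH2:6][C:1](CC(=O)OC)=[CH:8]1` is a single neutral molecule with a five-membered ring of C9, N3, C6, C1 and C8, and the formal charges on N3 and C6 are gone. In it C9 is a stereocentre, drawn as one enantiomer. Geometries, harmonic frequencies and energies are all computed at B3LYP-D3(BJ)/def2-SVP in the gas phase; a reaction energy here is the product side's energy less the reactant side's, taken between the separate, relaxed molecules of the two sides; in this class two molecules become one; free energies are for ideal gases at 298.15 K, each species at 1 atm. In electronic energy the reaction energy is -79.1 kcal/mol, in free energy -60.4 kcal/mol: this step's correction comes to +18.7 kcal/mol. +14.8 kcal/mol is the entropy term by itself: two freely moving molecules have become one, which trades translation and rotation for vibration; zero-point energy and thermal enthalpy make up the other +3.9 kcal/mol of the correction. Leaving the class aside and counting all 22,021 computed steps in which two molecules become one, none larger than 28 non-hydrogen atoms, around a median of +18.1 kcal/mol, four in five of the corrections lie from +16.1 kcal/mol to +19.7 kcal/mol; without a class to go by, the estimate is the electronic reaction energy plus 18.1 kcal/mol, give or take 2.0 kcal/mol. That count is mostly of cycloadditions, though, and a whole class of any kind can lie outside its margin, often at about 15 kcal/mol. In this class by itself 482 steps are counted: a median correction of +17.9 kcal/mol, with four in five from +16.3 kcal/mol to +19.5 kcal/mol; this step's own correction lies inside that range. The reaction energy in free energy of a further step of this class is estimated by its electronic reaction energy plus 17.9 kcal/mol, the margin being 1.6 kcal/mol, as far as that range reaches from the median; such a margin covers the correction alone and says nothing of how accurate either reaction energy is. On this step, by the count of molecules alone, -79.1 kcal/mol plus 18.1 kcal/mol gives -61.0 kcal/mol, 0.6 kcal/mol from the computed -60.4 kcal/mol: inside the count's margin of 2.0 kcal/mol. With the class known, -79.1 kcal/mol plus 17.9 kcal/mol comes to -61.2 kcal/mol, which leaves 0.8 kcal/mol to the computed -60.4 kcal/mol, inside the class's margin of 1.6 kcal/mol; on this step the rule by the count of molecules is the closer of the two.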